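Two bonds have to be made in `FC(F)[C:1]#[N+:6][CH2-:7].C[N:5]=[CH2:8]>>C[N:5]1[CH2:7][N:6]=[C:1](C(F)F)[CH2:8]1`: C1-C8 and C7-N5. No bond breaks outright, but C8-N5 drops to a single bond. C1 bears the difluoromethyl group and is bound to N6. C7 is the methylene end on the other side of N6; it has the formal negative charge, and N6 has the formal positive charge. In the other molecule, N5 carries a methyl group and is double-bonded to C8. C1 takes C8 and C7 takes N5, so a ring closes. The product is a five-membered ring, with the difluoromethyl group on a ring carbon that is double-bonded to nitrogen. As drawn, from left to right, this step is a 1,3-dipolar cycloaddition of a nitrile ylide to an imine.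

How high is the climb from the complex of the two partners to the saddle point? How much of the answer hangs on the kind of energy being quoted? One saddle point can carry several barrier numbers, all of them correct, and anyone planning a reaction needs to know which one is in front of them. And where does the step end up?

First the ground rules: the setting, unless another is named: electronic energy, ωB97M-V/def2-TZVP//B3LYP-D3(BJ)/def2-SVP, the gas phase, with a barrier measured from the complex of the two partners. For this step the calculation arrives at an 11.0 kcal/mol barrier at ωB97M-V/def2-TZVP//B3LYP-D3(BJ)/def2-SVP in the gas phase, in electronic energy, above the complex of the two partners.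

Zero-point energy is the vibrational energy that a molecule keeps even in its lowest state. With that term included, the saddle point sits at an 11.4 kcal/mol barrier at ωB97M-V/def2-TZVP//B3LYP-D3(BJ)/def2-SVP in the gas phase, in electronic energy with zero-point energy, above the complex of the two partners. The barrier, counted from the complex of the two partners, moves by 0.4 kcal/mol when electronic energy with zero-point energy takes the place of electronic energy at B3LYP-D3(BJ)/def2-SVP in the gas phase: the two values count as about the same.

Enthalpy is the next kind a chemist reaches for, and it gives a 10.4 kcal/mol barrier at ωB97M-V/def2-TZVP//B3LYP-D3(BJ)/def2-SVP in the gas phase, in enthalpy, above the complex of the two partners. The barrier, counted from the complex of the two partners, moves by 0.6 kcal/mol when enthalpy takes the place of electronic energy at B3LYP-D3(BJ)/def2-SVP in the gas phase: the two values count as about the same.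

Next comes free energy with the harmonic treatment, which gives a 13.4 kcal/mol barrier at ωB97M-V/def2-TZVP//B3LYP-D3(BJ)/def2-SVP in the gas phase, in free energy (harmonic, 1 atm), above the complex of the two partners. The barrier, counted from the complex of the two partners, rises by 2.4 kcal/mol when free energy (harmonic, 1 atm) takes the place of electronic energy at B3LYP-D3(BJ)/def2-SVP in the gas phase.

A separate treatment of the low modes leads to a 12.7 kcal/mol barrier at ωB97M-V/def2-TZVP//B3LYP-D3(BJ)/def2-SVP in the gas phase, in free energy (low modes after Grimme, 1 atm), above the complex of the two partners. The barrier, counted from the complex of the two partners, rises by 1.7 kcal/mol when free energy (low modes after Grimme, 1 atm) takes the place of electronic energy at B3LYP-D3(BJ)/def2-SVP in the gas phase.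

The standard state is the remaining setting to try. Taking the other standard state, the harmonic treatment comes out as a 13.4 kcal/mol barrier at ωB97M-V/def2-TZVP//B3LYP-D3(BJ)/def2-SVP in the gas phase, in free energy (harmonic, 1 M), above the complex of the two partners. The low-mode version gives a 12.7 kcal/mol barrier at ωB97M-V/def2-TZVP//B3LYP-D3(BJ)/def2-SVP in the gas phase, in free energy (low modes after Grimme, 1 M), above the complex of the two partners.

That leaves the other end of the path, the product ring. The step has a -56.9 kcal/mol reaction energy at B3LYP-D3(BJ)/def2-SVP in the gas phase, in electronic energy, between the minima at the two ends of the path. The path shows a -64.9 kcal/mol reaction energy at ωB97M-V/def2-TZVP//B3LYP-D3(BJ)/def2-SVP in the gas phase, in electronic energy, between the minima at the two ends of the path.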